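`[CH2:3]=[N+:8]=[N-:5].c1cc(C[C:9]#[CH:2])co1`

Every member of this series starts from the same alkyne, `[CH:2]#[C:9]Cc1ccoc1`. Its terminal carbon C2 carries a hydrogen, and its inner carbon C9 carries a methylene group that links it to a furan ring. Neither the ring nor the methylene group appears among the bonds that form. The other reactant is a diazo compound: C3 is double-bonded to N8, N8 is double-bonded to the terminal nitrogen N5, N8 bears the positive formal charge and N5 the negative one. Besides one hydrogen, C3 carries the group that varies.

With hydrogen as that group the diazo compound is `C=[N+]=[N-]`, and the labelled reaction is `[CH2:3]=[N+:8]=[N-:5].c1cc(C[C:9]#[CH:2])co1>>c1cc(C[C:9]2=[CH:2][N:5]=[N:8][CH2:3]2)co1`. Two bonds form, C3-C9 and N5-C2, and the five atoms C3, N8, N5, C2 and C9 make up the ring of the transition state and of the product. In the product C3-N8 drops to a single bond, and C9-C2, a triple bond as drawn in the alkyne, is a double bond. The group that varies therefore stands directly on a reacting atom. The new ring places it and the methylene group on neighbouring ring atoms, C3 and C9.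

The four members fall into three kinds as drawn. The hydrogen member stands alone, with two hydrogens on C3. The ethyl member, `CC[CH:3]=[N+:8]=[N-:5]`, and the methyl member, `C[CH:3]=[N+:8]=[N-:5]`, join C3 to an alkyl group through a carbon that has single bonds only, and the ethyl group has a second carbon bonded to that one. The methoxycarbonyl member, `COC(=O)[CH:3]=[N+:8]=[N-:5]`, joins C3 to a carbonyl carbon that also bears a methoxy oxygen. In the products of these three substituted members C3 carries four different groups.

The forecaster reasoned that the diazo compound would act as the nucleophilic partner toward this alkyne. It reasoned that anything taking electron density from the dipole would raise the barrier, and that contact at the forming C3-C9 bond would raise it as well. The forecaster expected that the hydrogen member would have the lowest barrier, since it should need only slight distortion. The forecaster thought that methyl and ethyl would give the dipole a slight electronic help, and that contact between the alkyl group and the group on C9 would outweigh it. It expected methyl just above hydrogen and ethyl a little above methyl, since the extra carbon should add contacts with no new electronic help. The forecaster expected that the methoxycarbonyl member would have the highest barrier by a distinct margin, since the carbonyl should pull electron density out of the dipole and should weaken its donation toward the neutral alkyne.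

Energies now enter. What follows is electronic energy at ωB97M-V/def2-TZVP on geometries from B3LYP-D3(BJ)/def2-SVP in the gas phase, with each barrier counted from the separated molecules, wherever nothing else is named. The blind forecast that the barriers would rise in the order the hydrogen member, the methyl member, the ethyl member and the methoxycarbonyl member does not hold: in rising order of the barrier in electronic energy above the separated molecules at ωB97M-V/def2-TZVP//B3LYP-D3(BJ)/def2-SVP in the gas phase: the ethyl member, 12.8 kcal/mol, and the methyl member, 13.7 kcal/mol, about the same; the hydrogen member, 16.4 kcal/mol; the methoxycarbonyl member, 18.5 kcal/mol. The spread comes to a range of 5.7 kcal/mol between the lowest and the highest value of the barrier in electronic energy above the separated molecules at ωB97M-V/def2-TZVP//B3LYP-D3(BJ)/def2-SVP in the gas phase in the series.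

Now the reaction energies. In rising order of the reaction energy in electronic energy between the separate, relaxed molecules of the two sides at ωB97M-V/def2-TZVP//B3LYP-D3(BJ)/def2-SVP in the gas phase: the ethyl member, -60.4 kcal/mol, and the methyl member, -59.9 kcal/mol, about the same; the hydrogen member, -57.3 kcal/mol; the methoxycarbonyl member, -49.8 kcal/mol. Does the reaction energy go along with the barrier here?

Among the four members, in every pair that differs in both, the lower barrier in electronic energy above the separated molecules at ωB97M-V/def2-TZVP//B3LYP-D3(BJ)/def2-SVP in the gas phase goes with the lower reaction energy between the separate, relaxed molecules of the two sides.

The transition state is the next place to look. The bond orders are of Wiberg's kind, in the IAO basis and the charges are IAO charges, at B3LYP-D3(BJ)/def2-SVP. The transition state is early in all four members. The two forming bonds have made 27% of their change in bond order on average at the transition state of the hydrogen member, and the two forming bonds have made 26% of their change in bond order on average at the transition state of the ethyl member. The two forming bonds have made 29% of their change in bond order on average at the transition state of the methoxycarbonyl member, and the two forming bonds have made 26% of their change in bond order on average at the transition state of the methyl member.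

As for the distances, in rising order of the length of N5-C2 at the transition state: the methoxycarbonyl member, 2.21 Å; the ethyl member, 2.32 Å, and the methyl member, 2.32 Å, and the hydrogen member, 2.34 Å, about the same. The optimised structures have C3-C9 measuring 2.24 Å at the transition state of the hydrogen member and C3-C9 measuring 2.27 Å at the transition state of the ethyl member. The remaining two structures have C3-C9 measuring 2.24 Å at the transition state of the methoxycarbonyl member and C3-C9 measuring 2.27 Å at the transition state of the methyl member. How evenly do the two forming bonds change? In rising order of the synchronicity at the transition state: the hydrogen member, 0.86, and the ethyl member, 0.89, and the methyl member, 0.89, about the same; the methoxycarbonyl member, 0.95.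

Then the charges. In rising order of the charge on N5 at the transition state: the ethyl member, -0.11 e, and the methyl member, -0.10 e, and the hydrogen member, -0.09 e, about the same; the methoxycarbonyl member, -0.05 e. In rising order of the charge on C3 at the transition state: the hydrogen member, -0.30 e; the methoxycarbonyl member, -0.18 e; the ethyl member, -0.14 e, and the methyl member, -0.13 e, about the same. Does the charge on C3 at the transition state go along with the barrier here?

Among the four members, in four of the five pairs that differ in both, the lower barrier in electronic energy above the separated molecules at ωB97M-V/def2-TZVP//B3LYP-D3(BJ)/def2-SVP in the gas phase goes with the less negative charge on C3 at the transition state, in the other one with the more negative.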